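Notes on `COC(=O)[C:8]#[N+:2][S-:5].CO/[CH:6]=[CH:9]/C=O>>COC(=O)[C:8]1=[N:2][S:5][C@@H:9](C=O)[C@@H:6]1OC`. On the left partner C8 carries the ester group and is bonded to N2, and N2 is bonded to S5, with a formal plus on N2 and a formal minus on S5. On the right partner C6 carries a methoxy group, C9 carries the formyl group, and C6 and C9 share the double bond.

The step drawn here, read from left to right, is a 1,3-dipolar cycloaddition of a nitrile sulfide to an alkene.

As drawn, C8-C6 forms and S5-C9 forms. C6-C9 drops to a single bond, and C8-N2 drops to a double bond. The product is a five-membered ring.

The forecaster reasoned that a nitrile sulfide would be a reactive dipole with a high-lying occupied orbital on sulfur. It reasoned that conjugation with the aldehyde would activate the alkene. The forecaster argued that the ester would make C8 the electrophilic end and, mistakenly, that the methoxy group would make C6 the nucleophilic end, which in this alkene is in fact C9. It expected both groups to stabilize the transition state. It reasoned that the linear dipole would pay some energy to bend toward the alkene. For the overall energy change, the forecaster reasoned that two pi bonds would be traded for a carbon-carbon and a carbon-sulfur single bond. It thought that consuming a poorly stabilized dipole would be favourable. It judged that the carbon-sulfur bond would temper the gain.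

Time for the calculation: unless something else is named, an energy here is an electronic energy at ωB97M-V/def2-TZVP on geometries from B3LYP-D3(BJ)/def2-SVP in the gas phase, and a barrier is counted from the separated molecules. It gives a barrier of 9.3 kcal/mol in electronic energy above the separated molecules at ωB97M-V/def2-TZVP//B3LYP-D3(BJ)/def2-SVP in the gas phase. The blind forecast of 12.0 kcal/mol for the barrier in electronic energy above the separated molecules at ωB97M-V/def2-TZVP//B3LYP-D3(BJ)/def2-SVP in the gas phase lies 2.7 kcal/mol over the calculated value.

Next question: where does the count begin? The step also faces a barrier of 16.6 kcal/mol in electronic energy above the complex of the two partners at ωB97M-V/def2-TZVP//B3LYP-D3(BJ)/def2-SVP in the gas phase. Counted from the complex of the two partners the barrier in electronic energy at B3LYP-D3(BJ)/def2-SVP in the gas phase is 10.5 kcal/mol higher than counted from the separated molecules. The depth of the complex is no sharp number here: in a double-zeta basis close partners borrow each other's basis functions, and that lowers both the complex and the transition state by a few kcal/mol against the separated molecules.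

Now hold the geometries fixed and change only the method. Keeping the structures of the saddle point and of the minima on both sides as B3LYP-D3(BJ)/def2-SVP gave them, the barrier in electronic energy above the separated molecules in the gas phase is 4.3 kcal/mol at B3LYP-D3(BJ)/def2-SVP, 14.8 kcal/mol at B3LYP/6-31G(d), 9.1 kcal/mol at M06-2X/6-311+G(d,p), 8.3 kcal/mol at M06-2X/6-31G(d) and 9.3 kcal/mol at ωB97M-V/def2-TZVP. Next, the shifts one at a time. Set against B3LYP-D3(BJ)/def2-SVP, B3LYP/6-31G(d)//B3LYP-D3(BJ)/def2-SVP raises the barrier, counted from the separated molecules, by 10.5 kcal/mol, both in electronic energy in the gas phase. The remaining two come as a pair. Set against B3LYP-D3(BJ)/def2-SVP, M06-2X/6-311+G(d,p)//B3LYP-D3(BJ)/def2-SVP raises the barrier, counted from the separated molecules, by 4.8 kcal/mol, both in electronic energy in the gas phase, and set against B3LYP-D3(BJ)/def2-SVP, M06-2X/6-31G(d)//B3LYP-D3(BJ)/def2-SVP raises the barrier, counted from the separated molecules, by 4.0 kcal/mol, both in electronic energy in the gas phase.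

Now to where the step leads. The two sides differ by a reaction energy of -46.4 kcal/mol in electronic energy between the separate, relaxed molecules of the two sides at ωB97M-V/def2-TZVP//B3LYP-D3(BJ)/def2-SVP in the gas phase. The blind forecast of -50.0 kcal/mol for the reaction energy in electronic energy between the separate, relaxed molecules of the two sides at ωB97M-V/def2-TZVP//B3LYP-D3(BJ)/def2-SVP in the gas phase lies 3.6 kcal/mol under the calculated value. The path comes with a reaction energy of -37.4 kcal/mol in electronic energy between the minima at the two ends of the path at ωB97M-V/def2-TZVP//B3LYP-D3(BJ)/def2-SVP in the gas phase. The calculation also has a reaction energy of -24.0 kcal/mol in electronic energy between the minima at the two ends of the path at B3LYP-D3(BJ)/def2-SVP in the gas phase.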